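Begin at the reactant end of the path, before any bond has started to change. You have two separate molecules in front of you, and the whole step stands in one line: `COC(=O)[C:6](C#N)=[N+:4]=[N-:2].OC[C:7]#[CH:1]>>COC(=O)[C@:6]1(C#N)[N:4]=[N:2][CH:1]=[C:7]1CO`. The step drawn here, read from left to right, is a 1,3-dipolar cycloaddition of a diazo compound to an alkyne.

What do you see on the left of the arrow? The diazo compound is `COC(=O)[C:6](C#N)=[N+:4]=[N-:2]`. Its carbon, C6, carries two groups, a methyl ester group and a cyano group. C6 is doubly bonded to N4, the central nitrogen of the diazo unit, and N4 is doubly bonded to N2, the terminal nitrogen. As drawn, N4 bears a formal positive charge and N2 a formal negative charge.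

And the partner? The alkyne is `OC[C:7]#[CH:1]`. Which end is which? C1 is the terminal alkyne carbon and carries one hydrogen. C7 is the internal alkyne carbon and carries a hydroxymethyl group, whose hydroxyl group stands on the methylene carbon attached to C7.

Now look at the right of the arrow, at `COC(=O)[C@:6]1(C#N)[N:4]=[N:2][CH:1]=[C:7]1CO`. Which bonds are new? Two bonds form: C6-C7 forms and N2-C1 forms. Note the way round: the diazo carbon joins the alkyne carbon that bears the hydroxymethyl group, and the terminal nitrogen joins the alkyne carbon that bears the hydrogen. C6-N4 drops to a single bond. C7-C1, a triple bond on the left, is a double bond on the right. N4-N2 is drawn as a double bond on both sides of the arrow.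

Walk round the product and you pass C6, N4, N2, C1 and C7, then return to C6: a ring of five atoms, with no formal charges left. What sits on that ring? C6 now has four single bonds, to N4, to C7, to the ester group and to the cyano group. Next to it, C7 keeps its hydroxymethyl group, and C1 keeps its hydrogen.

Between these two ends lies the saddle point, where the reacting atoms C6, C7, C1, N2 and N4 form a ring of five atoms.

A bond's progress is the share made of its change in Wiberg bond order from end to end of the path; the energies, electronic, in the gas phase, at B3LYP-D3(BJ)/def2-SVP, count from the complex of the two partners. The barrier comes to 22.8 kcal/mol, the reaction energy to -34.1 kcal/mol. The saddle point in numbers: C6-C7 2.28 Å (bond order 0.28) and N2-C1 2.12 Å (bond order 0.35). The 233 steps of its class, computed alike, have a median of 27% for how far the two forming bonds have come at the saddle point, and eight of ten lie between 23% and 30%; here it is 30% on the mean: this step lies at the upper edge of that span, within a point of its end. Up to a reaction energy of -44.0 kcal/mol, their median, these steps make up the more downhill half, with saddle points at a median of 25%; the other half at 28%: in this class the bonds have come less far at the saddle points of the more downhill steps; this step is of the less downhill half. Over 87 classes computed alike the classes' saddle points lie at a median of 27% in the most downhill third of the classes, by their median reaction energies (-107.9 kcal/mol to -31.5 kcal/mol), of 39% in the middle third and of 51% in the third at the uphill end (-9.5 kcal/mol to +39.7 kcal/mol); this step's class, at -44.0 kcal/mol, stands in the first third; for related steps textbooks know this direction, the more downhill the earlier the saddle point, as the Hammond postulate. On a next step of this step's class allow for 4 points to either side of the class's median: eight of ten or more of its steps lie within that; less far the more downhill that next step is.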